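What are the transition state and the barrier of the step `O=[C:2]1[CH2:4][CH:5]=[C:3](C2CC2)[C@H:6](c2ccccc2)[O:8]1>>O=[C:2]=[O:8].c1ccc(/[CH:6]=[C:3](\C2CC2)[CH:5]=[CH2:4])cc1`? What the forecaster could see were the structures, the bonds that change, the level and the medium. What it could not see was any number of the calculation.

The reactant is a six-membered ring. In it, O8 is bonded to the carbonyl carbon C2 and to C6, C6 bears the phenyl group, and C3 bears the cyclopropyl group. C3 and C5 share the ring double bond, and C4 is the methylene group between C5 and C2. As drawn, from left to right, this step is a retro-hetero-Diels-Alder loss of carbon dioxide from a 3,6-dihydro-2-pyranone to a diene. Reading the drawn structures, C4-C2 and C6-O8 break, C2 and O8 leave as carbon dioxide, and O8-C2 rises to a double bond. In the carbon chain, C5-C3 drops to a single bond, while C4-C5 and C3-C6 each rise to a double bond.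

The forecaster reasoned that carbon dioxide was a very poor partner for addition to a diene and that the extrusion was strongly uphill in electronic energy. It concluded that the transition state would be late, with both breaking bonds long and the diene largely formed. The forecaster expected C4-C2 to be a little the longer of the two, and it reasoned that carbon-carbon distances ran longer than carbon-oxygen distances. The forecaster argued that the phenyl group on C6 and the cyclopropyl group on C3 would lower the barrier appreciably by stabilizing the developing diene character.

Now to the answer. In the calculation, the transition state has a single imaginary frequency of 408i cm-1, and the path runs in one stage.

The lengths of the two breaking bonds come next. The ring bond to the carbonyl carbon starts with C4-C2 measuring 1.52 Å at the reactant end of the path and comes to C4-C2 measuring 1.73 Å at the transition state. The forecast of 2.15 Å for C4-C2 is 0.42 Å longer than the calculated value. The ring bond from the phenyl-bearing carbon to oxygen starts with C6-O8 measuring 1.44 Å at the reactant end of the path and comes to C6-O8 measuring 2.25 Å at the transition state. The forecast of 2.10 Å for C6-O8 is 0.15 Å shorter than the calculated value and counts as a hit. The guess that C4-C2 would be the longer of the two at the transition state does not hold.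

Lengths alone leave open how far each bond has come, and bond orders speak to that. Charges are IAO charges and bond orders are Wiberg bond orders in the IAO basis, at B3LYP-D3(BJ)/def2-SVP. The two breaking bonds stand at a C4-C2 bond order of 0.65 at the transition state and a C6-O8 bond order of 0.23. The carbon chain of the diene carries a C4-C5 bond order of 1.26, a C3-C6 bond order of 1.35 and a C5-C3 bond order of 1.45. The carbon dioxide unit has an O8-C2 bond order of 1.50. Along the path C6-O8 changes before C4-C2. C4-C2 has made 32% of its change in bond order at the transition state, and C6-O8 has made 75% of its change in bond order. The two breaking bonds have made 53% of their change in bond order on average. The blind forecast that the transition state would be late does not hold: the saddle point is central.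

The charges on the two atoms of the carbon-oxygen bond complete the structural account. The oxygen atom carries -0.33 e on O8 at the reactant end of the path and -0.46 e on O8 at the transition state. Its carbon partner carries 0.08 e on C6 at the reactant end of the path and 0.03 e on C6 at the transition state.

That leaves the energies. Unless something else is named, an energy here is an electronic energy at ωB97M-V/def2-TZVP on geometries from B3LYP-D3(BJ)/def2-SVP in the gas phase, and a barrier is counted from the minimum at the reactant end of the path. The step as a whole comes with a 0.4 kcal/mol reaction energy in electronic energy between the minima at the two ends of the path at ωB97M-V/def2-TZVP//B3LYP-D3(BJ)/def2-SVP in the gas phase. At this level, the reaction energy lies below the forecaster's guess of a strongly uphill extrusion. For the climb to the transition state, the calculation gives a barrier in electronic energy above the minimum at the reactant end of the path at ωB97M-V/def2-TZVP//B3LYP-D3(BJ)/def2-SVP in the gas phase that comes to 41.5 kcal/mol. The blind forecast of 37.0 kcal/mol for the barrier in electronic energy above the minimum at the reactant end of the path at ωB97M-V/def2-TZVP//B3LYP-D3(BJ)/def2-SVP in the gas phase lies 4.5 kcal/mol under the calculated value.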